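`C[C@@:4]1(C(F)(F)F)[CH2:1][O:7][C:8]1=O`

On the left of this drawing, C4 carries a methyl group and a trifluoromethyl group, and it sits right beside the carbonyl carbon C8: `C[C@@:4]1(C(F)(F)F)[CH2:1][O:7][C:8]1=O>>C[C:4](C(F)(F)F)=[C:8]=O.[CH2:1]=[O:7]`.

The step drawn here, read from left to right, is a [2+2] cycloreversion of a beta-lactone to a ketene and a carbonyl compound.

The left side is one molecule, `C[C@@:4]1(C(F)(F)F)[CH2:1][O:7][C:8]1=O`, with a four-membered ring made of C4, C1, O7 and C8. C8 is the ring carbonyl carbon, with its double-bonded oxygen outside the ring. O7 is the ring oxygen, and it is joined to C8 and to C1. C1 is a methylene group that links C4 to O7. C4 has no hydrogen on it, and it is a stereocentre as drawn.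

The right side has two separate molecules. One is the ketene `C[C:4](=[C:8]=O)C(F)(F)F`, built from C4 and C8 with their substituents. The other is formaldehyde, `[CH2:1]=[O:7]`, built from C1 and O7.

Two bonds break, on opposite edges of the ring: C4-C1 is lost, and O7-C8 is lost. No new bond joins atoms that were apart in the ring. C4-C8 rises to a double bond, and C1-O7 rises to a double bond. With that double bond at C4, the ketene has no stereocentre.

Electronic energies in the gas phase are used throughout; a reaction energy is the difference between the separate, relaxed molecules of the two sides; one set of geometries, optimised at B3LYP-D3(BJ)/def2-SVP, serves both levels.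

The reaction energy of this step is 33.2 kcal/mol at B3LYP/def2-SVP, 37.5 kcal/mol at B3LYP-D3(BJ)/def2-SVP; the shift is +4.3 kcal/mol.

For this class (167 counted steps), the median shift is +5.4 kcal/mol, with eight of ten between +3.8 kcal/mol and +6.6 kcal/mol; among those counted, this step lies inside that span.

On a further step of the class, add 5.4 kcal/mol to its reaction energy at B3LYP/def2-SVP to estimate the one at B3LYP-D3(BJ)/def2-SVP; the margin is 1.6 kcal/mol (how far the span above reaches from its median); the margin is on the shift between the two levels alone, not on how accurate either level is.

This step by the rule: 33.2 kcal/mol plus 5.4 kcal/mol comes to 38.6 kcal/mol; the calculation at B3LYP-D3(BJ)/def2-SVP has 37.5 kcal/mol, a gap of 1.1 kcal/mol, inside the margin.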